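Take the step as drawn, `COC(=O)[N:7]=[N+:4]=[N-:3].CC(C)(C)[CH:6]=[CH2:2]>>COC(=O)[N:7]1[N:4]=[N:3][C@@H:6](C(C)(C)C)[CH2:2]1`: what sits on the reacting atoms? N7, at one end of the azide, bears the ester group. N3, at the other end, bears no substituent. C6 of the alkene bears the tert-butyl group, and C2 is a methylene end.

The step drawn here, read from left to right, is a 1,3-dipolar cycloaddition of an azide to an alkene.

N7-C2 and N3-C6 are the new bonds, and they close a five-membered ring of N7, N4, N3, C6 and C2. C2-C6 drops to a single bond, and so does N7-N4.

What could be said of the barrier from these structures alone? The forecaster reasoned that the ester group would pull electron density from the azide. The forecaster thought the tert-butyl group a weak donor, and it expected an alkene of no special activation. The forecaster expected a barrier close to those of azide additions to simple alkenes, nudged slightly down by the ester group. For the energy of the whole step, the forecaster reasoned that two pi bonds would be traded for two new sigma bonds. The forecaster expected N7 to keep its conjugation with the ester group, and it judged the product to lie clearly below the separated reactants.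

How high is the climb? One convention has to be fixed first: unless the sentence names something else, read every energy as electronic energy at ωB97M-V/def2-TZVP on geometries from B3LYP-D3(BJ)/def2-SVP in the gas phase and every barrier as measured from the separated molecules. The saddle point stands at a barrier of 21.7 kcal/mol in electronic energy above the separated molecules at ωB97M-V/def2-TZVP//B3LYP-D3(BJ)/def2-SVP in the gas phase. The blind forecast of 20.0 kcal/mol for the barrier in electronic energy above the separated molecules at ωB97M-V/def2-TZVP//B3LYP-D3(BJ)/def2-SVP in the gas phase came out 1.7 kcal/mol too low, which counts as a hit.

Is that the number to trust for every purpose? It depends on the kind of energy, so each kind needs asking about. With zero-point energy included, the calculation arrives at a barrier of 22.6 kcal/mol in electronic energy with zero-point energy above the separated molecules at ωB97M-V/def2-TZVP//B3LYP-D3(BJ)/def2-SVP in the gas phase. Enthalpy brings a barrier of 22.2 kcal/mol in enthalpy above the separated molecules at ωB97M-V/def2-TZVP//B3LYP-D3(BJ)/def2-SVP in the gas phase. The free energy brings a barrier of 34.5 kcal/mol in free energy (harmonic, 1 atm) above the separated molecules at ωB97M-V/def2-TZVP//B3LYP-D3(BJ)/def2-SVP in the gas phase. The other standard state gives a barrier of 32.6 kcal/mol in free energy (harmonic, 1 M) above the separated molecules at ωB97M-V/def2-TZVP//B3LYP-D3(BJ)/def2-SVP in the gas phase.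

What about the softest vibrations? The treatment of low modes after Grimme gives each vibration an entropy between that of a harmonic oscillator and that of a free rotor, closer to the rotor the softer the vibration, while zero-point energy and enthalpy stay harmonic. This treatment yields a barrier of 35.8 kcal/mol in free energy (low modes after Grimme, 1 atm) above the separated molecules at ωB97M-V/def2-TZVP//B3LYP-D3(BJ)/def2-SVP in the gas phase. At the other standard state it yields a barrier of 33.9 kcal/mol in free energy (low modes after Grimme, 1 M) above the separated molecules at ωB97M-V/def2-TZVP//B3LYP-D3(BJ)/def2-SVP in the gas phase.

And does the electronic barrier depend on the method? With the saddle point and the minima on both sides kept as optimised at B3LYP-D3(BJ)/def2-SVP, the barrier in electronic energy above the separated molecules in the gas phase comes to 14.3 kcal/mol at B3LYP-D3(BJ)/def2-SVP, 20.0 kcal/mol at B3LYP/6-31G(d), 12.8 kcal/mol at B3LYP-D3(BJ)/6-31G(d), 24.3 kcal/mol at M06-2X/def2-TZVP and 21.7 kcal/mol at ωB97M-V/def2-TZVP. How far does each method stand from the one that made the geometries? In electronic energy in the gas phase, the change from B3LYP-D3(BJ)/def2-SVP to B3LYP/6-31G(d)//B3LYP-D3(BJ)/def2-SVP raises the barrier, counted from the separated molecules, by 5.7 kcal/mol. Then, in electronic energy in the gas phase, the change from B3LYP-D3(BJ)/def2-SVP to B3LYP-D3(BJ)/6-31G(d)//B3LYP-D3(BJ)/def2-SVP lowers the barrier, counted from the separated molecules, by 1.5 kcal/mol. Finally, in electronic energy in the gas phase, the change from B3LYP-D3(BJ)/def2-SVP to M06-2X/def2-TZVP//B3LYP-D3(BJ)/def2-SVP raises the barrier, counted from the separated molecules, by 10.0 kcal/mol.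

Where does the step lead?

The path has a reaction energy that comes to -30.5 kcal/mol in electronic energy between the minima at the two ends of the path at ωB97M-V/def2-TZVP//B3LYP-D3(BJ)/def2-SVP in the gas phase.

The path also has a reaction energy that comes to -26.4 kcal/mol in electronic energy between the minima at the two ends of the path at B3LYP-D3(BJ)/def2-SVP in the gas phase.

The step has a reaction energy that comes to -33.6 kcal/mol in electronic energy between the separate, relaxed molecules of the two sides at ωB97M-V/def2-TZVP//B3LYP-D3(BJ)/def2-SVP in the gas phase.

The blind forecast of -28.0 kcal/mol for the reaction energy in electronic energy between the separate, relaxed molecules of the two sides at ωB97M-V/def2-TZVP//B3LYP-D3(BJ)/def2-SVP in the gas phase came out 5.6 kcal/mol too high.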